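Put yourself in the forecaster's seat. It could see the structures, the bonds that change, the level, the medium and what was asked. The numbers of the calculation stayed hidden from it: every energy, every distance, every charge. The drawing it had, and you have now, is `C1CC1[NH2+:6][BH3-:4].FC(F)[CH:3]=[O:2]>>C1CC1[NH:6][BH2:4].FC(F)[CH2:3][OH:2]`.

The step drawn here, read from left to right, is a transfer of two hydrogens from an amine borane to a carbonyl group. Partner A is `[BH3-:4][NH2+:6]C1CC1`, which bears H4, B4, N6 and H6, and partner B is `[O:2]=[CH:3]C(F)F`, which bears O2 and C3.

What can you read off the drawing? In partner A, B4 is joined to N6, B4 carries H4, N6 carries H6, and the cyclopropyl group stands on N6. In partner B, C3 is double-bonded to O2 and carries the difluoromethyl group. Two bonds form, H6-O2 and H4-C3, and two break, H6-N6 and B4-H4.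

What did the forecaster make of that? The forecaster reasoned that H4 would move to C3 as a hydride while H6 would move to O2 as a proton. It reasoned that the hydride should lead because the B4-H4 bond would be weak and C3 would be a good acceptor. The forecaster expected the stronger H6-N6 bond to lag, with the proton moving once O2 had gained negative charge. The difluoromethyl group should make C3 much more electrophilic than in a simple alkyl aldehyde. That should lower the barrier for hydride delivery. It should also pull the transition state toward the reactant side, since less reorganisation of the bonds would be needed. The forecaster pictured H4-C3 as still fairly long at the transition state and H6-N6 as only slightly stretched. The forecaster inferred a figure for the barrier from these arguments. The forecaster concluded that the transition state would be early.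

Now to the calculation. For this whole account, unless the sentence names something else, read every energy as electronic energy at ωB97M-V/def2-TZVP on geometries from B3LYP-D3(BJ)/def2-SVP in the gas phase and every barrier as measured from the complex of the two partners. How high is the step?

Level after level on the same structures (the saddle point and the minima on both sides, from B3LYP-D3(BJ)/def2-SVP), the barrier in electronic energy above the complex of the two partners in the gas phase reads 2.0 kcal/mol at B3LYP-D3(BJ)/def2-SVP, 4.5 kcal/mol at B3LYP/6-31G(d), 0.1 kcal/mol at PBE0-D3(BJ)/def2-SVP, 4.8 kcal/mol at ωB97X-D/6-311+G(d,p) and 6.0 kcal/mol at ωB97M-V/def2-TZVP. The blind forecast of 15.0 kcal/mol for the barrier in electronic energy above the complex of the two partners at ωB97M-V/def2-TZVP//B3LYP-D3(BJ)/def2-SVP in the gas phase proved 9.0 kcal/mol too high.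

What does reaching the saddle point cost the partners? The electronic distortion energy of partner A at B3LYP-D3(BJ)/def2-SVP in the gas phase, 10.0 kcal/mol, and that of partner B, 9.6 kcal/mol, are about the same. Against those costs stands an electronic interaction energy of -29.2 kcal/mol between the two distorted partners at the transition state at B3LYP-D3(BJ)/def2-SVP in the gas phase. Over the whole step, the calculation arrives at a reaction energy that comes to -28.3 kcal/mol in electronic energy between the minima at the two ends of the path at ωB97M-V/def2-TZVP//B3LYP-D3(BJ)/def2-SVP in the gas phase.

What does the saddle point look like? Its motion comes with a single imaginary frequency of 93i cm-1. Which bonds carry that motion? Of the stretching of the four forming and breaking bonds in the imaginary mode, H4-C3 makes up 53%. Of the stretching of the four forming and breaking bonds in the imaginary mode, H6-O2 makes up 38%.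

Now take the geometry bond by bond, and begin with the bond that carbon acquires, with H4-C3 at 1.11 Å at the product end of the path and H4-C3 at 1.51 Å at the transition state. The forecast of 1.40 Å for H4-C3 proved 0.11 Å too short.

Cross over to nitrogen, where the optimised structures have H6-N6 at 1.03 Å at the reactant end of the path and H6-N6 at 1.07 Å at the transition state. The forecast of 1.10 Å for H6-N6 proved 0.03 Å too long, which counts as a hit.

What about the other two bonds? Boron gives B4-H4 at 1.23 Å at the reactant end of the path and B4-H4 at 1.32 Å at the transition state. Oxygen gives H6-O2 at 0.97 Å at the product end of the path and H6-O2 at 1.57 Å at the transition state.

For the bonding itself, bond orders are Wiberg bond orders in the IAO basis and charges are IAO charges, at B3LYP-D3(BJ)/def2-SVP. Turn to the bonds being broken: the bond order of H6-N6 at the transition state, 0.73, is larger than that of B4-H4, 0.62. For the bonds being made, the bond order of H6-O2 at the transition state, 0.16, is smaller than that of H4-C3, 0.31. Two further bonds join in, with a C3-O2 bond order of 1.53 at the transition state and a B4-N6 bond order of 0.84.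

And the charges? On oxygen you find O2 with a charge of -0.39 e at the reactant end of the path and O2 with a charge of -0.52 e at the transition state. On boron you find B4 with a charge of -0.34 e at the reactant end of the path and B4 with a charge of -0.20 e at the transition state.

So where along the path does the saddle point stand? Look at each bond in turn. H4-C3 has made 31% of its change in bond order, and B4-H4 has made 34% of its change in bond order. H6-O2 has made 15% of its change in bond order, and H6-N6 has made 15% of its change in bond order. Compare the pairs: B4-H4 and H4-C3 are about equally far along at the transition state, and H6-O2 and H6-N6 are about equally far along at the transition state. Across the set, the four forming and breaking bonds have made 24% of their change in bond order on average at the transition state. The blind forecast that the transition state would be early holds: the saddle point is early.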